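How does an isopropenyl group get from a secondary alcohol across to formaldehyde, and how high is the pass it has to cross?

Let us begin with what sits where, since that is all you need at the start. In the alcohol `C=C(C)[CH:1]([OH:8])[C:2](=C)C`, the carbon C1 carries one hydrogen, the hydroxyl group made of O8 and H8, and two isopropenyl groups. One of those groups is attached through C2, which also bears a methyl group and a methylene end. The partner is formaldehyde, `[CH2:5]=[O:4]`, where C5 carries two hydrogens and a double bond to O4. The whole reaction as drawn, with the reacting atoms labelled, is `[O:4]=[CH2:5].C=C(C)[CH:1]([OH:8])[C:2](=C)C>>C=[C:2](C)[CH2:5][OH:4].C=C(C)[CH:1]=[O:8]`.

Now compare the two sides. C5-C2 forms and O4-H8 forms, whereas C2-C1 breaks and H8-O8 breaks. C1-O8 rises to a double bond and C5-O4 drops to a single bond. On the right, C2 hangs on C5 and O4 carries the former H8, while C1 keeps its hydrogen and its other isopropenyl group. The atoms C5, O4, H8, O8, C1 and C2 form a ring of six atoms at the transition state.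

Before any number, here is what the forecaster reasoned from these structures. The forecaster reasoned that O8 would need alkoxide character to push electrons into the C1-O8 bond and expel C2. It reasoned, mistakenly, that C5 would need protonation at O4 to become electrophilic; the carbon of formaldehyde is already electrophilic, and protonation only makes it more so. So the forecaster expected H8-O8 to change before C2-C1. On that reasoning, only a developed pair of alkoxide and oxonium should let C2-C1 stretch and C5-C2 close. The forecaster argued that this transfer by a neutral alcohol would be intrinsically costly. It reasoned that the breaking and forming carbon bonds would be long and would overlap poorly in the ring. It expected a central transition state since the exchange should be close to thermoneutral. It expected one continuous stage despite the lead of the proton.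

Now let us follow the atoms along the path and test those ideas one at a time. For the numbers that come next, unless something else is named, an energy here is an electronic energy at B3LYP-D3(BJ)/def2-SVP in the gas phase, and a barrier is counted from the complex of the two partners. For the bonds, the charges are IAO charges and the bond orders are of Wiberg's kind, in the IAO basis.

Take a point on the climb and look at four bonds: the C5-C2 contact, O4-H8, C2-C1 and H8-O8. 24% into the stretch of the path in which the bonds change, the electronic energy at B3LYP-D3(BJ)/def2-SVP in the gas phase stands at 23.3 kcal/mol above the complex of the two partners; C5-C2 is 2.17 Å long (bond order 0.18), O4-H8 is 1.56 Å long (0.14), C2-C1 is 1.67 Å long (0.88), H8-O8 is 0.98 Å long (0.73).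

Where does the transition state lie? The transition state comes at 51% of the stretch of the path in which the bonds change. The blind forecast that the transition state would be central holds: judged by how far the bond changes have come, the transition state is central.

How high is that pass? In the calculation it stands at a 44.5 kcal/mol barrier in electronic energy above the complex of the two partners at B3LYP-D3(BJ)/def2-SVP in the gas phase. Right beside it stands a 52.0 kcal/mol barrier in electronic energy above the complex of the two partners at ωB97M-V/def2-TZVP//B3LYP-D3(BJ)/def2-SVP in the gas phase. The blind forecast of 36.0 kcal/mol for the barrier in electronic energy above the complex of the two partners at B3LYP-D3(BJ)/def2-SVP in the gas phase was 8.5 kcal/mol too low.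

How do the two new bonds compare at that saddle point with each other and with the bond that H8 is leaving? At the transition state, C5-C2 is further along than O4-H8, and O4-H8 and H8-O8 are about equally far along at the transition state.

And do the bonds change together or one after the other? Along the path C2-C1 and O4-H8 change together. Two more markers help you here, one for each bond that is lost. C2-C1 is half changed at 53% of the stretch of the path in which the bonds change, and H8-O8 is half changed at 55% of that stretch. On the sequence, the blind forecast that H8-O8 would change before C2-C1 along the path stays open: the calculation does not settle it. The forecast that the path would run in one stage holds: the path has a single stage.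

Now go to the far edge of that stretch and read the same four bonds again. 100% into the stretch of the path in which the bonds change, the electronic energy at B3LYP-D3(BJ)/def2-SVP in the gas phase stands at 2.2 kcal/mol above the complex of the two partners; C5-C2 is 1.54 Å long (bond order 0.98), O4-H8 is 0.97 Å long (0.76), C2-C1 is 2.57 Å long (0.05), H8-O8 is 1.62 Å long (0.12). At 100% of that stretch the path is not yet at its end: the energy there lies 15.1 kcal/mol above the minimum at the product end of the path. The calculation finds a -12.9 kcal/mol reaction energy in electronic energy between the minima at the two ends of the path at B3LYP-D3(BJ)/def2-SVP in the gas phase. At this level and between these minima, the exchange runs further downhill than the forecaster's guess of close to thermoneutral.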